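`O=[C:4]1[CH2:7][C:3](Cl)=[CH:2][C@H:5](c2ccccc2)[O:9]1`

Two bonds have to break, C7-C4 and C5-O9, and no new bond joins atoms that were apart. The rest is a reshuffling along the same atoms: C7-C3 rises to a double bond, C2-C5 rises to a double bond, O9-C4 rises to a double bond, and C3-C2 drops to a single bond. Drawn out for the chloro member, the whole change is `O=[C:4]1[CH2:7][C:3](Cl)=[CH:2][C@H:5](c2ccccc2)[O:9]1>>O=[C:4]=[O:9].Cl[C:3](=[CH2:7])/[CH:2]=[CH:5]/c1ccccc1`. The starting material, `O=[C:4]1[CH2:7][C:3](Cl)=[CH:2][C@H:5](c2ccccc2)[O:9]1`, is a ring of six atoms: one ring oxygen and five ring carbons, with a carbonyl group, one ring double bond and a phenyl group on the carbon that carries the ring oxygen. Two molecules come out of it. One is carbon dioxide, `O=[C:4]=[O:9]`, made of C4, O9 and the carbonyl oxygen. The other is the open-chain diene `[CH2:7]=[C:3](Cl)/[CH:2]=[CH:5]/c1ccccc1`, whose four-carbon backbone runs C7, C3, C2, C5, with a methylene end at C7 and the phenyl group at C5.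

All four members do this same thing, and the same labels serve for all of them. If I were making such a diene this way, the one thing I get to choose in this set is the group on C3. Beside the chloro member stand the methyl member `C[C:3]1=[CH:2][C@H:5](c2ccccc2)[O:9][C:4](=O)[CH2:7]1`, the fluoro member `O=[C:4]1[CH2:7][C:3](F)=[CH:2][C@@H:5](c2ccccc2)[O:9]1` and the bromo member `O=[C:4]1[CH2:7][C:3](Br)=[CH:2][C@@H:5](c2ccccc2)[O:9]1`. C3 is the ring carbon between C7 and C2. Its group is attached to neither of the bonds that break: it stands one bond away from C7 and two bonds away from C5. It stays on C3 throughout and ends up on the inner diene carbon next to the methylene end. As drawn, the members sort by the atom attached to C3: the chloro, fluoro and bromo members each carry a halogen there, and the methyl member carries a carbon. The ring, the carbonyl group and the phenyl group are common to all four.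

Three questions matter to me. How high is the climb for each member? Do the three halogen members sit together, or apart? And which other quantity changes from member to member along with that climb?

Barriers are counted from the reactant at its lowest located minimum; unless something else is named they are given in electronic energy, in the gas phase, at ωB97M-V/def2-TZVP//B3LYP-D3(BJ)/def2-SVP. Take one member of each kind to begin with, the chloro and the methyl: the barrier in electronic energy above the reactant at its lowest located minimum at ωB97M-V/def2-TZVP//B3LYP-D3(BJ)/def2-SVP in the gas phase for the chloro member, 37.0 kcal/mol, and that for the methyl member, 36.5 kcal/mol, are about the same. Beside them stand the two remaining halogen members, and here the barrier in electronic energy above the reactant at its lowest located minimum at ωB97M-V/def2-TZVP//B3LYP-D3(BJ)/def2-SVP in the gas phase for the fluoro member, 34.4 kcal/mol, is lower than that for the bromo member, 37.6 kcal/mol. Over all of them the calculation finds a range of 3.2 kcal/mol between the lowest and the highest value of the barrier in electronic energy above the reactant at its lowest located minimum at ωB97M-V/def2-TZVP//B3LYP-D3(BJ)/def2-SVP in the gas phase in the series.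

Now the far side of the reaction: how do the diene and carbon dioxide stand against the ring in each case? In rising order of the reaction energy in electronic energy between the separate, relaxed molecules of the two sides at ωB97M-V/def2-TZVP//B3LYP-D3(BJ)/def2-SVP in the gas phase: the fluoro member, -2.7 kcal/mol; the chloro member, -1.4 kcal/mol, and the bromo member, -1.3 kcal/mol, about the same; the methyl member, 0.1 kcal/mol.

Next comes the top of the climb, where the two breaking bonds are caught partway. By bond order is meant the Wiberg bond order in the IAO basis, by charge the IAO charge, at B3LYP-D3(BJ)/def2-SVP. Where along the way does that point lie? The transition state is central in all four members. How much of the bond change has happened by then? The two breaking bonds have made 50% of their change in bond order on average at the transition state of the fluoro member, and the two breaking bonds have made 51% of their change in bond order on average at the transition state of the chloro member. In the remaining pair, the two breaking bonds have made 51% of their change in bond order on average at the transition state of the bromo member, and the two breaking bonds have made 52% of their change in bond order on average at the transition state of the methyl member.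

Which of the two breaking bonds has come further? At the transition state of the chloro member, C7-C4 is less advanced than C5-O9, and C5-O9 is further along than C7-C4 at the transition state of the methyl member. The fluoro and bromo cases give the same answer: C5-O9 is further along than C7-C4 at the transition state of the fluoro member, and C5-O9 is further along than C7-C4 at the transition state of the bromo member.

How evenly do the bonds change? The optimised structures give a synchronicity of 0.55 at the transition state of the chloro member and a synchronicity of 0.55 at the transition state of the methyl member, alongside a synchronicity of 0.54 at the transition state of the fluoro member and a synchronicity of 0.55 at the transition state of the bromo member.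

The bond nearest the group on C3 is the one to measure. What length does the carbon-carbon bond that breaks have at the top? Computed geometries put C7-C4 at 1.71 Å at the transition state of the chloro member and C7-C4 at 1.70 Å at the transition state of the methyl member, with C7-C4 at 1.70 Å at the transition state of the fluoro member and C7-C4 at 1.71 Å at the transition state of the bromo member.

One atom remains to check. C7 is bonded to C3 and parts from C4 in this reaction, and it ends up as the methylene end of the diene. What charge does it carry at the top? For the two members I began with, the calculation has C7 with a charge of -0.33 e at the transition state of the chloro member and C7 with a charge of -0.32 e at the transition state of the methyl member. The other two have C7 with a charge of -0.35 e at the transition state of the fluoro member and C7 with a charge of -0.33 e at the transition state of the bromo member.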